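In `O=[C:2]1[CH2:1][CH2:8][N:6]1C(F)F` the four-membered ring is made up of C2, C1, C8 and N6. C2 carries the carbonyl oxygen. N6 carries the difluoromethyl group, with both fluorines on that outer carbon. C1 and C8 are methylene carbons with only hydrogen on them, and the other side of each is a ring bond.

As drawn, from left to right, this step is a [2+2] cycloreversion of a beta-lactam to an alkene and an isocyanate.

Two bonds break, C1-C2 and C8-N6. C1-C8 rises to a double bond, which gives `C=C`, and N6-C2 rises to a double bond, which gives `O=[C:2]=[N:6]C(F)F`. The oxygen stays on C2 and the difluoromethyl group stays on N6.

The saddle point and the minima on both sides were optimised at B3LYP-D3(BJ)/def2-SVP, and every other level here is a single point on those geometries. A chemist reading a paper sees one barrier at one level, so three questions are worth asking of this ring. How high is the barrier to opening it? How far does that number differ from level to level? What energy separates the ring from the two product molecules?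

Energies are given in electronic energy at B3LYP-D3(BJ)/def2-SVP in the gas phase, unless something else is named, and a barrier is counted from the reactant at its lowest located minimum. For this ring opening the calculation finds a barrier in electronic energy above the reactant at its lowest located minimum at B3LYP-D3(BJ)/def2-SVP in the gas phase that comes to 56.5 kcal/mol. Next comes a barrier in electronic energy above the reactant at its lowest located minimum at B3LYP-D3(BJ)/6-31G(d)//B3LYP-D3(BJ)/def2-SVP in the gas phase that comes to 54.3 kcal/mol. A third level yields a barrier in electronic energy above the reactant at its lowest located minimum at B3LYP-D3(BJ)/def2-TZVP//B3LYP-D3(BJ)/def2-SVP in the gas phase that comes to 50.8 kcal/mol. The remaining level brings a barrier in electronic energy above the reactant at its lowest located minimum at ωB97X-D/def2-TZVP//B3LYP-D3(BJ)/def2-SVP in the gas phase that comes to 59.6 kcal/mol.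

Now the two ends of the step, with the ring on one side and the isocyanate and ethylene apart from each other on the other. The step carries a reaction energy in electronic energy between the separate, relaxed molecules of the two sides at B3LYP-D3(BJ)/def2-SVP in the gas phase that comes to 20.7 kcal/mol. Next comes a reaction energy in electronic energy between the separate, relaxed molecules of the two sides at B3LYP-D3(BJ)/6-31G(d)//B3LYP-D3(BJ)/def2-SVP in the gas phase that comes to 21.2 kcal/mol. A third level yields a reaction energy in electronic energy between the separate, relaxed molecules of the two sides at B3LYP-D3(BJ)/def2-TZVP//B3LYP-D3(BJ)/def2-SVP in the gas phase that comes to 14.0 kcal/mol. The remaining level brings a reaction energy in electronic energy between the separate, relaxed molecules of the two sides at ωB97X-D/def2-TZVP//B3LYP-D3(BJ)/def2-SVP in the gas phase that comes to 20.5 kcal/mol.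

Back to the barrier, taking each level in the same order against the level that supplied the geometries. Set against B3LYP-D3(BJ)/def2-SVP, B3LYP-D3(BJ)/6-31G(d)//B3LYP-D3(BJ)/def2-SVP lowers the barrier, counted from the reactant at its lowest located minimum, by 2.3 kcal/mol, both in electronic energy in the gas phase. For the next level, set against B3LYP-D3(BJ)/def2-SVP, B3LYP-D3(BJ)/def2-TZVP//B3LYP-D3(BJ)/def2-SVP lowers the barrier, counted from the reactant at its lowest located minimum, by 5.7 kcal/mol, both in electronic energy in the gas phase. For the remaining level, set against B3LYP-D3(BJ)/def2-SVP, ωB97X-D/def2-TZVP//B3LYP-D3(BJ)/def2-SVP raises the barrier, counted from the reactant at its lowest located minimum, by 3.0 kcal/mol, both in electronic energy in the gas phase.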